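`COc1cc2nc(O[CH2:2][CH:3]3[CH2:6][CH2:9][N:1]([C:4](OC(C)(C)C)=[O:8])[CH2:5][CH2:7]3)nc(Nc3ccc(S(C)(=O)=O)cc3F)c2cc1OC`

The part that moves is the ring C7-C5-N1-C9-C6-C3, with a tert-butyl carbamate on N1 through C4 and an oxymethylene arm on C3 through C2, which leads out to the quinazoline.

`COc1cc2nc(O[CH2:2][CH:3]3[CH2:6][CH2:9][N:1]([C:4](OC(C)(C)C)=[O:8])[CH2:5][CH2:7]3)nc(Nc3ccc(S(C)(=O)=O)cc3F)c2cc1OC`

What happens here is a piperidine ring leaving its chair. C2 on C3 is equatorial in the starting chair.

The forecast began at N1, where the carbonyl at C4 and O8 takes up the nitrogen lone pair and keeps the nitrogen nearly planar. That planarity flattens the ring around N1 and removes one set of eclipsing, as a planar nitrogen has no axial or equatorial substituent to push past its neighbours, so both the transition region and the twist-boat looked cheaper than in plain cyclohexane. The carbamate plane was expected to stay in line with C5, N1 and C9 throughout, with perhaps some pyramidalisation at N1 near the barrier, as resonance outweighs the ring strain. At C3, the arm through C2 can stay pseudo-equatorial in the twist-boat and add little penalty. The quinazoline sits too far away to help or hinder, apart from faint dispersion changes if the chain folds. The forecast therefore settled on a barrier just under that of cyclohexane, through a half-chair-like geometry with C6, C3 and C7 eclipsing, and on a shallow twist-boat well.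

Read each energy as a gas-phase electronic energy and each barrier as the height above the first minimum. The numbers come from OrbMol v2, a neural network potential that learned from ωB97M-V/def2-TZVPD calculations; only one starting conformer was followed. The ring starts as a chair and ends as a twist-boat. The calculation finds a barrier of 8.8 kcal/mol. For the barrier the guess was 9.5 kcal/mol, 0.7 kcal/mol too high. The end lies 2.3 kcal/mol above the start. The guess for end minus start, 4.6 kcal/mol, lay 2.3 kcal/mol too high. It also gives a barrier of 6.5 kcal/mol for the way back. The total pucker of the ring reads 0.55 Å at the top, against 0.56 Å in the chair and 0.73 Å in the twist-boat. The tilt about N1-C4, counted from flat, is about 0° at the top. This is the first leg of a ring inversion; the way on to the other chair was not computed.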